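`C[C:4]1=[C:2](F)[CH2:8][C:5](=O)[O:7][CH2:1]1>>C[C:4]([C:2](F)=[CH2:8])=[CH2:1].O=[C:5]=[O:7]`

`C[Si](C)(C)[C:2]1=[C:4](C)[CH2:1][O:7][C:5](=O)[CH2:8]1>>C[Si](C)(C)[C:2]([C:4](C)=[CH2:1])=[CH2:8].O=[C:5]=[O:7]`

One class holds both reactions shown: taken from left to right as drawn, either one is a retro-hetero-Diels-Alder loss of carbon dioxide from a 3,6-dihydro-2-pyranone to a diene.

The single change between the two structures: C2 bears fluorine in the fluoro member and a trimethylsilyl group in the trimethylsilyl member. The left-hand side of each reaction is one molecule, a six-membered ring holding a ring oxygen and a carbonyl group. Its ring atoms, in sequence, are C1, C4, C2, C8, C5 and O7; C2-C4 is the ring's double bond, C5 is the carbonyl carbon, and a methyl group stands on C4. The right-hand side is two molecules: the diene, with C1, C4, C2 and C8 in a chain, and carbon dioxide, made of C5, O7 and the carbonyl oxygen. Two bonds break, C8-C5 and C1-O7, and the ring is gone. No new bond joins two atoms that are unbonded on the left-hand side. C8-C2 rises to a double bond, C4-C1 rises to a double bond, O7-C5 rises to a double bond, and C2-C4 drops to a single bond. The changed group is bonded directly to C2 on each side. C2 is an atom whose bonds change, and it is next to C8, one end of a breaking bond.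

Structures are not part of the comparison: reactants and products are those optimised at B3LYP-D3(BJ)/def2-SVP for both levels; only the level changes; the reaction energies stay electronic and in the gas phase; both reaction energies are defined alike: the difference between the separate, relaxed molecules of the two sides, with the left-hand side subtracted; two reaction energies within 1.0 kcal/mol of each other are too close to call; otherwise the more negative one is named as the lower.

The fluoro member's reaction energy at B3LYP-D3(BJ)/def2-SVP amounts to 1.7 kcal/mol, the trimethylsilyl member's to 5.4 kcal/mol: the fluoro member is lower in reaction energy by 3.7 kcal/mol.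

For the reaction energy at ωB97M-V/def2-TZVP the calculation returns 0.7 kcal/mol for the fluoro member and 3.8 kcal/mol for the trimethylsilyl member: the fluoro member is lower in reaction energy by 3.1 kcal/mol.

The trimethylsilyl member's reaction energy less the fluoro member's equals the energy of an exchange on paper, in which the trimethylsilyl member's reaction runs forwards and the fluoro member's backwards.

Putting ωB97M-V/def2-TZVP in place of B3LYP-D3(BJ)/def2-SVP shifts the fluoro member's reaction energy by -1.0 kcal/mol and the trimethylsilyl member's by -1.6 kcal/mol; the difference between the two changes by 0.6 kcal/mol, from +3.7 kcal/mol to +3.1 kcal/mol.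

Within the class (387 counted pairs from 306 reactions), by size, reaction energies shift by 1.3 kcal/mol in the median and differences change by 0.4 kcal/mol; eight in ten differences change by no more than 1.2 kcal/mol; ranking is possible at B3LYP-D3(BJ)/def2-SVP for 285 pairs: at ωB97M-V/def2-TZVP the ranking comes out the same in 254, opposite in none, too close to call in 31; this pair was itself counted.

For a pair of the class that was not counted, no correction is applied: the difference at B3LYP-D3(BJ)/def2-SVP is taken over at ωB97M-V/def2-TZVP, and eight times out of ten that misses by 1.2 kcal/mol or less; in 254 of the 285 ranked pairs the lower member stays the same; single reaction energies are shifted at least twice as much, 1.3 kcal/mol against 0.4 kcal/mol in the median; whether either level is right in itself, these counts do not say.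

This pair's own difference changes by 0.6 kcal/mol between the two settings, within the rule's 1.2 kcal/mol; the fluoro member stays the lower member, at B3LYP-D3(BJ)/def2-SVP and at ωB97M-V/def2-TZVP.

How often such an estimate holds was counted on some computed cases of the class; for further cases it may hold less often.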